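`O=[C:1]=[CH:7]F.Fc1cc(F)cc([CH:4]=[O:3])c1`

Two new bonds have to be made here, C7-C4 and C1-O3, and no bond has to break outright. C7-C1 drops to a single bond, and C4-O3 drops to a single bond. The starting materials are the ketene `O=[C:1]=[CH:7]F`, which carries C1 and C7, and the aldehyde `Fc1cc(F)cc([CH:4]=[O:3])c1`, which carries C4 and O3. C7 bears the fluorine and C4 bears the difluorophenyl ring. The oxygen on C1 stays in place as the lactone carbonyl, and the aromatic ring of the aldehyde takes part in none of the bond changes. C7 joined to C4 and C1 joined to O3 close a ring. The product is a lactone with a four-membered ring and two stereocentres, at C7 and at C4.

Both paths make the same bonds from the same starting materials. They differ in the relative stereochemistry of the product. With its labels, the trans lactone path is `O=[C:1]=[CH:7]F.Fc1cc(F)cc([CH:4]=[O:3])c1>>O=[C:1]1[C@@H:7](F)[C@H:4](c2cc(F)cc(F)c2)[O:3]1`, and the cis lactone path is `O=[C:1]=[CH:7]F.Fc1cc(F)cc([CH:4]=[O:3])c1>>O=[C:1]1[C@H:7](F)[C@H:4](c2cc(F)cc(F)c2)[O:3]1`. The two lactones are diastereomers, with the same atoms joined in the same order.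

Anyone planning this reaction has a short list of questions. How high is the barrier on each path? Which of the two lactones, if either, does the calculation put ahead? How far have the new bonds come at each transition state, and how evenly are they moving? How do the two products compare in energy?

Take the transition states. By bond order is meant the Wiberg bond order in the IAO basis, at B3LYP-D3(BJ)/def2-SVP. In the calculation, the transition state is early in both paths. On the progress of the new bonds, the two paths are about the same in the mean share of their change in bond order that the two forming bonds have made, the share of its change in bond order that C7-C4 has made and the share of its change in bond order that C1-O3 has made, all at the transition state.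

Now the heights. Energies are given in electronic energy at ωB97M-V/def2-TZVP//B3LYP-D3(BJ)/def2-SVP in the gas phase, unless something else is named, and a barrier is counted from the separated molecules. Setting one path against the other, going from the trans lactone path to the cis lactone path raises the barrier in electronic energy above the separated molecules at ωB97M-V/def2-TZVP//B3LYP-D3(BJ)/def2-SVP in the gas phase by 2.0 kcal/mol, from 11.3 kcal/mol to 13.3 kcal/mol. The trans lactone path is favoured over the cis lactone path, of the paths computed.

That leaves the question of balance between the two new bonds at each transition state. The measure for it is synchronicity, and the synchronicity at the transition state of the cis lactone path, 0.72, is larger than that at the transition state of the trans lactone path, 0.63.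

Then the products. Both lactones hold the same bonds, and only the arrangement at C7 and C4 sets them apart. The reaction energy in electronic energy between the separate, relaxed molecules of the two sides at ωB97M-V/def2-TZVP//B3LYP-D3(BJ)/def2-SVP in the gas phase on the trans lactone path, -42.1 kcal/mol, and that on the cis lactone path, -41.6 kcal/mol, are about the same.

A second pair of barriers stands beside the first, and the barrier in electronic energy above the separated molecules at B3LYP-D3(BJ)/def2-SVP in the gas phase on the cis lactone path, 8.1 kcal/mol, is higher than that on the trans lactone path, 5.9 kcal/mol.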